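The bonds to be made and broken run between the named atoms of this reaction: `C=[C:1]=[CH2:3].N[NH:2][CH2:8]O>>C=[CH:1][CH3:3].N/[N:2]=[CH:8]\O`. A class here gathers steps in which the same bonds change; in this step two carbon-hydrogen bonds form, a carbon-hydrogen bond breaks, a hydrogen-nitrogen bond breaks, a carbon-nitrogen single bond becomes a double bond and a carbon-carbon double bond becomes a single bond; its fellow members are steps that start from two molecules, from a public data set, recomputed here. For the class it counts which bonds change and which of them share an atom, nothing else in the molecules; no member has more than 10 non-hydrogen atoms. One molecule is allene, propadiene, three carbons in a row joined by two double bonds. C1 is the central carbon, with no hydrogen on it, and C3 is one of the two methylene ends. The other molecule is a hydrazine with a hydroxymethyl group: N2 carries H2, an amino group and C8, and C8 carries a hydroxyl group, H8 and one further hydrogen. H2 and H8 stand on neighbouring atoms of that molecule. C1-H8 forms and H8-C8 breaks. C3-H2 forms and H2-N2 breaks. C3-C1 drops to a single bond, and C8-N2 rises to a double bond. At the saddle point the reacting atoms C1, H8, C8, N2, H2 and C3 form a ring of six atoms. One product is propene, in which C3 is now a methyl carbon and C1 bears the former H8. In the other product N2 bears the amino group and is doubly bonded to C8, which bears the hydroxyl group and one hydrogen. Both barriers count from the separated molecules, at B3LYP-D3(BJ)/def2-SVP in the gas phase, with geometries and harmonic frequencies of that level; in this class two molecules meet at the saddle point. At absolute zero the vibrations still hold energy, the zero-point energy; its change up to the saddle point corrects the electronic barrier. In electronic energy the barrier is 37.7 kcal/mol, with zero-point energy 34.0 kcal/mol: this step's correction comes to -3.7 kcal/mol. The class is counted over 51 steps: their median correction is -3.2 kcal/mol, and four in five of them fall between -3.7 kcal/mol and -2.8 kcal/mol; the step told here lies at the lower end of that range. Taking 3.2 kcal/mol off the electronic barrier of each of these steps gave the one with zero-point energy to within 0.5 kcal/mol in at least four cases in five: the margin to keep. Here: 34.5 kcal/mol with the median correction, 34.0 kcal/mol by the calculation: 0.5 kcal/mol apart, inside the margin. B3LYP-D3(BJ)/def2-SVP puts this step's electronic barrier too low: on the same geometries ωB97M-V/def2-TZVP gives 49.5 kcal/mol.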